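What barrier and what reaction energy does the step below have at three levels of theory, and what does each change of level do to the barrier?

The step as drawn is `COC(=O)Oc1cc[c:9]([O:3]/[CH:1]=[N:5]/C)nc1>>COC(=O)Oc1cc[c:9]([N:5](C)[CH:1]=[O:3])nc1`. The ring of the reactant has six atoms, one of them nitrogen. C9 is the ring carbon bonded to that nitrogen, and a methyl carbonate group stands on the ring carbon opposite C9. On C9 sits O3, and O3 is bonded to C1, which bears one hydrogen and a double bond to N5; N5 carries a methyl group. On the left the chain is attached to C9 through oxygen, on the right through nitrogen. So C9-N5 forms and C9-O3 breaks. In the same step O3-C1 rises to a double bond and C1-N5 drops to a single bond, which leaves a formyl group and a methyl group on N5. The step drawn here, read from left to right, is a Chapman rearrangement.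

The saddle point of this step and the minima on both sides were optimised at B3LYP-D3(BJ)/def2-SVP. The levels B3LYP/def2-SVP and PBE0-D3(BJ)/def2-SVP enter as single points on those structures. What does the dispersion term do to the barrier? What does going to PBE0-D3(BJ)/def2-SVP do to it? And how high is the barrier at each level?

For the energies of this answer, the level is B3LYP-D3(BJ)/def2-SVP in the gas phase, the energies are given in electronic energy and a barrier is counted from the reactant at its lowest located minimum, unless something else is named. On the dispersion term, at B3LYP-D3(BJ)/def2-SVP, in electronic energy, the D3(BJ) dispersion term moves the barrier, counted from the reactant at its lowest located minimum, by 0.4 kcal/mol: the two values count as about the same. Next comes the other single point, where with B3LYP-D3(BJ)/def2-SVP as the reference, PBE0-D3(BJ)/def2-SVP//B3LYP-D3(BJ)/def2-SVP gives a barrier, counted from the reactant at its lowest located minimum, that is 1.2 kcal/mol lower, in electronic energy in the gas phase.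

Now the barriers themselves. In the calculation, the barrier in electronic energy above the reactant at its lowest located minimum in the gas phase, always with the saddle point and the minima on both sides as optimised at B3LYP-D3(BJ)/def2-SVP, comes to 40.0 kcal/mol at B3LYP-D3(BJ)/def2-SVP, 40.4 kcal/mol at B3LYP/def2-SVP and 38.8 kcal/mol at PBE0-D3(BJ)/def2-SVP.

The energy of the step from reactant to product remains. The level of the geometry returns a reaction energy of -24.2 kcal/mol between the reactant and the product, each at its lowest located minimum, in electronic energy at B3LYP-D3(BJ)/def2-SVP in the gas phase. The first single point has a reaction energy of -22.6 kcal/mol between the reactant and the product, each at its lowest located minimum, in electronic energy at B3LYP/def2-SVP//B3LYP-D3(BJ)/def2-SVP in the gas phase. The second single point gives a reaction energy of -25.3 kcal/mol between the reactant and the product, each at its lowest located minimum, in electronic energy at PBE0-D3(BJ)/def2-SVP//B3LYP-D3(BJ)/def2-SVP in the gas phase.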